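Reading `CCC(=O)[N-:3][N+:5](C)=[CH2:8].CC(=O)O[CH:1]=[CH2:6]>>CCC(=O)[N:3]1[N:5](C)[CH2:8][CH2:6][C@H:1]1OC(C)=O`, two bonds have to be made: C8-C6 forms and N3-C1 forms, while C8-N5 drops to a single bond and C6-C1 drops to a single bond.

The step drawn here, read from left to right, is a 1,3-dipolar cycloaddition of an azomethine imine to an alkene.

The left-hand molecule, `[CH2:8]=[N+:5](C)[N-:3]C(=O)CC`, is the azomethine imine: a chain of N3, N5 and C8, with the formal negative charge on N3 and the formal positive charge on N5. N3 carries a propanoyl group, N5 carries a methyl group, and C8 is a bare methylene end. The other reactant, `[CH2:6]=[CH:1]OC(C)=O`, is vinyl acetate, the alkene. C6 is its methylene end, and C1 carries the acetoxy group through oxygen. The product, `CCC(=O)[N:3]1[C@H:1](OC(C)=O)[CH2:6][CH2:8][N:5]1C`, is a pyrazolidine, a saturated five-membered ring with two nitrogens side by side. It has no formal charges. In it, C8 and C6 are adjacent methylene groups linking N5 to C1. C1 is bonded to N3, to C6, to the acetoxy oxygen and to one hydrogen, and it is drawn as a defined stereocentre.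

The energies are electronic, in the gas phase; both levels are run on one set of geometries, from B3LYP-D3(BJ)/def2-SVP; each reaction energy is taken between the separate, relaxed molecules of the two sides. From B3LYP-D3(BJ)/def2-SVP to B3LYP-D3(BJ)/def2-TZVP this step's reaction energy goes from -50.6 kcal/mol to -42.7 kcal/mol; that is a shift of +7.9 kcal/mol. Within the class, over 494 counted steps, the shift has a median of +9.0 kcal/mol, eight of ten from +8.1 kcal/mol to +10.1 kcal/mol; this step is among those counted and lies under that span. For a further step of this class, add 9.0 kcal/mol to the value at B3LYP-D3(BJ)/def2-SVP, and the result estimates that step's reaction energy at B3LYP-D3(BJ)/def2-TZVP, give or take 1.1 kcal/mol (how far that span reaches from its median); it is the shift's spread that the margin measures: how near either level comes to the true value is another matter. Applied to this step, the rule turns -50.6 kcal/mol into -41.6 kcal/mol (plus 9.0 kcal/mol); the calculation at B3LYP-D3(BJ)/def2-TZVP has -42.7 kcal/mol, 1.1 kcal/mol away, inside the margin; if the 9.0 kcal/mol is left out, the gap comes to 7.9 kcal/mol; a step beyond the span's end nearer the median can still lie inside the margin, which is the span's longer side.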